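At the reactant end of the path, before any bond has started to change, the two partners are intact: `CC(=O)OC[C:6](=[C:9]=[O:2])[C:1](C)=[O:8].FC(F)(F)[CH:10]=[O:4]>>CC(=O)OC[C:6]1=[C:1](C)[O:8][C@H:10](C(F)(F)F)[O:4][C:9]1=[O:2]`. As drawn, from left to right, this step is a [4+2] cycloaddition of an alpha-oxoketene with a carbonyl compound to a 1,3-dioxin-4-one.

The alpha-oxoketene is `CC(=O)OC[C:6](=[C:9]=[O:2])[C:1](C)=[O:8]`. Its ketene unit runs from O2 through C9 to C6, with C9 doubly bonded to both neighbours. C9 carries no other group. C6 bears two further carbon substituents. One is the acetyl group, whose carbonyl carbon C1 holds a methyl group and the oxygen O8. The other is an acetoxymethyl group, a methylene carbon joined through an oxygen atom to an ester carbonyl. The carbonyl compound is `[O:4]=[CH:10]C(F)(F)F`, trifluoroacetaldehyde. Its carbon C10 is doubly bonded to O4 and also carries a hydrogen atom and the trifluoromethyl group. O4, like O8, has no other neighbour.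

The atoms O8, C1, C6 and C9 make up the four-atom chain of the cycloaddition, and C10 and O4 make up the two-atom unit. The chain ends are O8 and C9. Two bonds form: O8-C10 joins the acetyl oxygen to the aldehyde carbon, and C9-O4 joins the ketene carbon to the aldehyde oxygen. No bond breaks as drawn. The remaining changes are changes of order. C1-C6 rises to a double bond, while O8-C1, C6-C9 and C10-O4 each drop to a single bond. O2 is drawn doubly bonded to C9 in both the ketene and the product.

The product is `CC(=O)OC[C:6]1=[C:1](C)[O:8][C@H:10](C(F)(F)F)[O:4][C:9]1=[O:2]`. Its ring has six members, running C6, C1, O8, C10, O4, C9 and back to C6. Within this ring, C1 keeps its methyl group and is now doubly bonded to C6, which keeps the acetoxymethyl group. C9 is the ring carbonyl carbon, bonded to O4 and bearing O2. C10 lies between the two ring oxygens O8 and O4 and keeps its hydrogen atom and the trifluoromethyl group, and it is drawn as a stereocentre. The ester of the acetoxymethyl group stands outside the ring, and none of its bonds changes.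

Energies are electronic, at B3LYP-D3(BJ)/def2-SVP in the gas phase, counted from the complex of the two partners; how far a bond has come means the share made of its change in Wiberg bond order between the path's two ends. This step's barrier is 10.8 kcal/mol and its reaction energy -22.3 kcal/mol. The saddle point has O8-C10 at 1.99 Å (bond order 0.29) and C9-O4 at 2.10 Å (bond order 0.20). On the mean the two forming bonds have come 24% of their way at the saddle point; the 91 steps of its class computed alike show a median of 24%, eight of ten between 21% and 31%: this step lies inside that span. These steps split at their median reaction energy, -23.1 kcal/mol: the more downhill half has its saddle points at a median of 23%, the other half at 27%: in this class the bonds have come less far at the saddle points of the more downhill steps; this step is of the less downhill half. Beside two other classes computed alike, from the most downhill on, each with its median reaction energy and the median of how far the bonds have come at its saddle points: a 1,3-dipolar cycloaddition of a diazo compound to an alkyne, 248 steps: -44.2 kcal/mol, 26%; this step's class, 91 steps: -23.1 kcal/mol, 24%; an azide-tetrazole ring closure, 383 steps: +0.9 kcal/mol, 36%. On a next step of this step's class allow for 7 points to either side of the class's median: eight of ten or more of its steps lie within that; less far the more downhill that next step is. At the more reliable ωB97M-V/def2-TZVP the median reaction energy for the azide-tetrazole ring closure would be about -5 kcal/mol in place of +0.9 kcal/mol, so over half of the steps counted for it are downhill, not uphill.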